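A: The forecaster thought of a bridge on seeing this: `c1cc(O[C@:4](C)([O-:3])[NH2+:2][C@H](C(=O)C)CSC(c2ccccc2)(c2ccccc2)c2ccc(OC)cc2)ccc1.c1c[c:11](=[O:10])[nH:5]cc1>>C([C@H](CSC(c1ccc(OC)cc1)(c1ccccc1)c1ccccc1)[NH:2][C@:4](Oc1ccccc1)([OH:3])C)(=O)C.[n:5]1cccc[c:11]1[OH:10]`.

B: What is drawn there?

A: In kind, the step is a proton relay through 2-pyridone which converts a zwitterionic tetrahedral adduct into the neutral one.

B: Read the atoms for me.

A: In the substrate, C4 carries a methyl group, a phenoxy group, O3 with a formal negative charge and N2 with a formal positive charge. N2 bears H2. In the pyridone, N5 bears H5 and C11 bears O10. Two bonds form, O3-H5 and H2-O10. Two break, N2-H2 and N5-H5. In the products, N2 and O3 carry no formal charge.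

B: How would someone with only these drawings reason about the barrier?

A: The forecaster reasoned that separated charges in the gas phase should cost a lot of energy. It expected their collapse to release energy, even after paying for the tautomerisation of the pyridone. The forecaster concluded that such a strongly downhill step should be an easy one. It pictured the partners as organised in advance. Their heavy atoms should hardly need to move.

B: And the two bonds that break?

A: The forecaster judged the bare O3 to be the strongest base present. It expected O3 to drive the event by pulling H5 off N5 first. On that reading N5-H5 should be clearly stretched at the transition state. H2 would then come across to O10 as the pyridone oxygen gained negative charge.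

B: What did that leave for N2-H2?

A: That bond should be only moderately stretched. The forecaster reasoned that this proton would be acidic, that its contact with O10 would lengthen the bond, and that it would be behind H5 in the transfer.

B: On to the calculation. How high is the step?

A: Numbers mean gas-phase free energy (298 K, 1 atm, low modes treated after Grimme), measured from the minimum on the reactant side; at the reactant end the molecules lie together as one complex. Behind structures and energies stands OrbMol v2, which is a neural network potential. The climb comes out as a barrier of 1.9 kcal/mol. The blind guess of 3.0 kcal/mol for the barrier came out 1.1 kcal/mol too high. The start is one located arrangement of the partners, in one conformer, which need not be the lowest.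

B: And the two sides against each other?

A: The step has a reaction energy of -5.5 kcal/mol, from start to end of the path, where the products stay together as one complex.

B: What do the bonds look like at the transition state?

A: Wiberg bond orders were computed with GFN2-xTB. The bonds that form show a bond order of 0.49 for O3-H5 at the saddle point and a bond order of 0.29 for H2-O10. The bonds that break show a bond order of 0.58 for N2-H2 and a bond order of 0.38 for N5-H5. Among the bonds of the heavy atoms stand a bond order of 0.83 for N2-C4, a bond order of 1.12 for C4-O3 and a bond order of 1.37 for O10-C11.

B: Now the distances, for the bonds that form.

A: H2-O10 at the saddle point, 1.36 Å, is longer than O3-H5, 1.16 Å. The product side has an O3-H5 length of 0.99 Å at the product end of the path and an H2-O10 distance of 0.99 Å at the product end.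

B: And N2-H2?

A: Here the computation finds N2-H2 at 1.04 Å at the path's reactant end and an N2-H2 distance of 1.17 Å at the saddle. The forecast of 1.12 Å for N2-H2 lay 0.05 Å too short.

B: What about N5-H5?

A: The optimised structures have N5-H5 at 1.05 Å at the path's start and an N5-H5 distance of 1.33 Å in the transition state. The guess of 1.22 Å for N5-H5 ended up 0.11 Å too short. The potential was trained to match ωB97M-V in def2-TZVPD. The energy of the saddle point was lowered by three tenths of a kcal/mol, a shift fitted to DFT on similar steps.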